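On seeing `[CH:4](/c1c(nc2n1nc(C)s2)Cl)=[CH:5]\[C:8](=O)c1cc(c(OC)c(OC)c1)OC.O=C(C[S-:2])OC>>O(C(=O)C[S:2][C@@H:4](c1c(nc2sc(C)nn12)Cl)/[CH:5]=[C:8](/[O-])c1cc(c(OC)c(c1)OC)OC)C`, the forecaster reasoned that the sulfur anion should attack C4. The forecaster had the drawings, the bonds that change, the method and what was asked, and no number. The reaction is a conjugate addition of a thiolate to an unsaturated carbonyl compound. As drawn, C4-S2 forms, C5-C4 becomes a single bond, C8-C5 turns into a double bond and the double bond from C8 to its oxygen becomes a single bond. The negative charge sits on S2 in the reactant and on the oxygen of C8 in the product.

The forecaster judged the thiolate to be soft and polarizable. It reasoned that the neighbouring ester group should make the sulfur somewhat less nucleophilic without making it sluggish. The forecaster argued that the bare charge in the gas phase should favour attack. The partners should sit bound together by ion-dipole contacts, and the forecaster reasoned that giving these up in part would keep the barrier from vanishing.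

The forecaster expected the bridgehead nitrogen of the ring on C4 to donate into the enone and make C4 a poorer target. It reasoned that addition would also sacrifice that conjugation. The chlorine and the thiadiazole part should offset this in part and should help spread the incoming charge. The forecaster thought the trimethoxyphenyl group a mild donor that should make the ketone a slightly poorer acceptor. The forecaster concluded that these points together would fix the barrier. It reasoned that sulfur's large radius and the diffuse anion would keep C4-S2 long at the transition state, compared with a finished bond.

Now for the calculation. For all that comes next, counting starts at the partners' complex, in gas-phase electronic energy. The origin of both energies and geometries is a neural network potential named OrbMol v2. The potential mimics ωB97M-V with def2-TZVPD. A small network trained on similar steps at the potential's target DFT level corrected geometries and energies alike. For the height of this step the computation finds a 5.2 kcal/mol barrier. The blind guess of 8.0 kcal/mol for the barrier turned out 2.8 kcal/mol too high. The energy balance of the step comes to a 2.1 kcal/mol reaction energy between the path's two minima. One arrangement and conformer of the partners was followed, and a lower one is not ruled out.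

Next, the geometry and the bonding of the saddle point. Here, charges and Wiberg bond orders stem from GFN2-xTB. The optimised structure shows a C4-S2 bond order of 0.39 at the transition state, a C5-C4 bond order of 1.43 and a C8-C5 bond order of 1.24. Between the partners, the thioglycolate thiolate has given up electron density at the saddle point, and the substrate has taken up electron density at the transition state. The sulfur-carbon distance comes last: the calculation finds a C4-S2 distance of 1.89 Å at the product end and C4-S2 at 2.32 Å in the transition structure. The guess of 2.40 Å for C4-S2 ended up 0.08 Å too long. The saddle point lies below the separated partners.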